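I start with what the forecaster could see. It had the two drawn structures, the list of bonds that change, the method and the medium. It had no energy, no length and no charge from the calculation.

The reactant is `Cn1[n:6][c:1](C)[cH:4][cH:3]1`, a five-membered ring with two neighbouring nitrogens and two methyl groups. The product is `CN1[N:6]2[C:1](C)=[CH:4][C@@H:3]12`. I read the change off the drawings. C3-N6 forms. That new bond runs across the ring. It cuts the five-membered ring into a three-membered ring and a four-membered ring that share it. The three-membered ring holds both nitrogens and C3. The four-membered ring holds C1, C4, C3 and N6. In the drawings nothing breaks.

Now the forecaster's line of thought. The forecaster reasoned that the delocalized ring would have to be given up while two small rings are built at once. It thought that the two methyl groups would do nothing to offset that cost. The forecaster judged that the product would lie well above the reactant in energy. From that it expected a late transition state, with the new bond already close to its final length. The forecaster argued that the reverse opening of the cage should need only a small push, so the barrier should stand above the reaction energy. It guessed a barrier on that basis.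

I turn to the calculation, geometry first. How close are C3 and N6 at the saddle point? The calculation gives C3-N6 at 1.92 Å at the transition state, and the finished bond appears as C3-N6 at 1.48 Å at the product end of the path.

A length alone leaves me wanting the bond orders. One convention is needed: charges are IAO charges and bond orders are Wiberg bond orders in the IAO basis, at B3LYP-D3(BJ)/def2-SVP. The saddle point shows a C3-N6 bond order of 0.44 at the transition state. On that scale, C3-N6 has covered 37% of the way to its product bond order. Around the four-membered ring the calculation gives a C3-C4 bond order of 1.09, a C4-C1 bond order of 1.47 and a C1-N6 bond order of 1.21.

Next the charges on the two atoms that join. At the start the calculation puts -0.10 e on C3 at the reactant end of the path and -0.27 e on N6. At the top it finds 0.22 e on C3 at the transition state and -0.38 e on N6. As for the course of the path, the path runs in one stage.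

Now I need energies, and they need a convention as well: unless something else is named, an energy here is an electronic energy at ωB97M-V/def2-TZVP on geometries from B3LYP-D3(BJ)/def2-SVP in the gas phase, and a barrier is counted from the minimum at the reactant end of the path. For the whole step the calculation gives a reaction energy of 84.4 kcal/mol in electronic energy between the minima at the two ends of the path at ωB97M-V/def2-TZVP//B3LYP-D3(BJ)/def2-SVP in the gas phase. How high is the climb? I check it with three methods, and on this one geometry the barrier in electronic energy above the minimum at the reactant end of the path in the gas phase comes to 117.2 kcal/mol at B3LYP-D3(BJ)/def2-SVP, 113.8 kcal/mol at M06-2X/def2-TZVP and 112.2 kcal/mol at ωB97M-V/def2-TZVP.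

I go through the guesses one at a time. On the distance across the ring: the blind forecast of 1.76 Å for C3-N6 at the transition state came out 0.16 Å too short. On the character of the saddle point: the blind forecast that the transition state would be late does not hold: this is an early transition state. On the height of the climb: the blind forecast of 86.0 kcal/mol for the barrier in electronic energy above the minimum at the reactant end of the path at ωB97M-V/def2-TZVP//B3LYP-D3(BJ)/def2-SVP in the gas phase came out 26.2 kcal/mol too low.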